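`F[C:5](=[CH2:7])[CH2:2][CH2:6][C:9](c1ccccc1)=[CH2:3]`

Let us stay with the drawing for a moment and see what sits where. Fluorine sits on C5 and a phenyl group sits on C9, while C7, C2, C6 and C3 each carry two hydrogens. We write the step on the board: `F[C:5](=[CH2:7])[CH2:2][CH2:6][C:9](c1ccccc1)=[CH2:3]>>F[C:5]([CH2:7][CH2:3][C:9](c1ccccc1)=[CH2:6])=[CH2:2]`. The chain of reacting atoms runs C7, C5, C2, C6, C9, C3. On the left, C7-C5 and C9-C3 are the double bonds, and C2-C6 is the single bond in the middle of the chain. Reading across, we see that C7-C3 forms and C2-C6 breaks. We also see that C5-C2 rises to a double bond and C6-C9 rises to a double bond, while C7-C5 drops to a single bond and C9-C3 drops to a single bond.

The step drawn here, read from left to right, is a Cope rearrangement. The molecules on the two sides of this step are the same, though atoms have changed places: the step is degenerate.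

The path we follow has a boat transition state, with the reacting atoms in a ring of six.

Now we can rehearse what a forecaster made of these structures. The forecaster reasoned that one cyclic transition state would carry the step, with no intermediate on the way. It reasoned that the two bonds would change together and not in sequence. The forecaster argued that the degeneracy would place the transition state centrally. The forecaster judged that a boat arrangement should lie above a chair. The forecaster reasoned that the phenyl group on C9 should stabilise the transition state appreciably. It thought that the fluorine on C5 should do so more weakly. The forecaster concluded that the barrier should be that of the unsubstituted boat minus this stabilisation.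

Before we write down any energy, we fix our convention: what follows is electronic energy at B3LYP-D3(BJ)/def2-SVP in the gas phase, with each barrier counted from the minimum at the reactant end of the path, wherever nothing else is named. The bond orders are of Wiberg's kind, in the IAO basis.

In the calculation we put our fingers on C7-C3 and C2-C6: once 3% of the stretch of the path in which the bonds change lies behind, the electronic energy at B3LYP-D3(BJ)/def2-SVP in the gas phase has come to 17.6 kcal/mol above the minimum at the reactant end of the path; C7-C3 measures 2.59 Å (bond order 0.05), C2-C6 measures 1.64 Å (0.92).

Where along this stretch does the transition state lie? The transition state lies at 50% of the stretch of the path in which the bonds change. The blind forecast that the transition state would be central holds: at the transition state the two forming and breaking bonds stand, on average, at 50% of their change in bond order; under 40% counts as early and over 60% as late, so it is central; the per cent of the stretch measures something else, the place on the way.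

How high is the climb? With the second functional we get a barrier of 44.3 kcal/mol above the minimum at the reactant end of the path, in electronic energy at ωB97M-V/def2-TZVP//B3LYP-D3(BJ)/def2-SVP in the gas phase. Beside it stands a barrier of 38.0 kcal/mol above the minimum at the reactant end of the path, in electronic energy at B3LYP-D3(BJ)/def2-SVP in the gas phase. The blind forecast of 36.0 kcal/mol for the barrier in electronic energy above the minimum at the reactant end of the path at B3LYP-D3(BJ)/def2-SVP in the gas phase lies 2.0 kcal/mol under the calculated value and counts as a hit.

Let us take up the sequence of the two bonds: the blind forecast that the two bonds would change together along the path is left without a verdict here. Now for the profile as a whole: the forecast that the path would run in one stage holds: the path runs in one stage.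

We return to C7-C3 and C2-C6 on the far side of the saddle point: once 96% of the stretch of the path in which the bonds change lies behind, the electronic energy at B3LYP-D3(BJ)/def2-SVP in the gas phase has come to 17.4 kcal/mol above the minimum at the reactant end of the path; C7-C3 measures 1.64 Å (bond order 0.92), C2-C6 measures 2.57 Å (0.05).

From the point at 96% of that stretch the energy has 17.4 kcal/mol yet to fall to the minimum at the product end of the path. The calculation closes with a reaction energy of 0.0 kcal/mol between the minima at the two ends of the path, in electronic energy at B3LYP-D3(BJ)/def2-SVP in the gas phase.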